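`C=C[C:2](C(=O)OC)=[N+:5]=[N-:8].CS[C:7]#[C:9]C`

How does the barrier change when the group on C7 of the alkyne is varied, and what else changes along with it?

Let us begin with the drawing, using the methylthio member as our example: `C=C[C:2](C(=O)OC)=[N+:5]=[N-:8].CS[C:7]#[C:9]C>>C=C[C@@:2]1(C(=O)OC)[N:5]=[N:8][C:7](SC)=[C:9]1C`. The diazo compound `C=C[C:2](=[N+:5]=[N-:8])C(=O)OC` is the same in all four members. Its C2 carries the ester group and a vinyl group and is double-bonded to N5, and N5 is bonded to the end nitrogen N8. The four alkynes are the methylthio member `C[C:9]#[C:7]SC`, the trifluoromethyl member `C[C:9]#[C:7]C(F)(F)F`, the methoxy member `C[C:9]#[C:7]OC` and the hydroxymethyl member `C[C:9]#[C:7]CO`. In each of them C9 carries a methyl group and C7 carries the group that varies. That group therefore sits directly on a reacting atom, the one that meets N8.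

Two bonds form in every member: C2-C9 and N8-C7. The product ring holds five atoms: C2, N5, N8, C7 and C9. As drawn, C2-N5 drops to a single bond and C9-C7 drops to a double bond. You can sort the members by the atom attached to C7. In the methylthio and methoxy members it is sulfur or oxygen, and in the trifluoromethyl and hydroxymethyl members it is a carbon.

Before we look at any number, hear what one would expect from the structures alone. The forecaster reasoned that C2 would attack C9 as the nucleophilic end, and that a C9 made electron-poor should lower the barrier. It reasoned that the trifluoromethyl group would pull density away and leave C9 as the electrophilic site, which should give the lowest barrier. The hydroxymethyl group was thought to be close to neutral and should give the next barrier up. The forecaster expected that the methylthio and methoxy groups would push density toward C9, and that this mismatch should raise the barrier. It argued that sulfur would be the weaker donor of the two, and that the methoxy member should have the highest barrier of the four.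

Now for the calculation. A word on the energies first: what follows is electronic energy at ωB97M-V/def2-TZVP on geometries from B3LYP-D3(BJ)/def2-SVP in the gas phase, with each barrier counted from the separated molecules, wherever nothing else is named. The blind forecast that the barriers would rise in the order the trifluoromethyl member, the hydroxymethyl member, the methylthio member and the methoxy member holds as far as the calculation tells them apart: in rising order of the barrier in electronic energy above the separated molecules at ωB97M-V/def2-TZVP//B3LYP-D3(BJ)/def2-SVP in the gas phase: the trifluoromethyl member, 17.8 kcal/mol; the methylthio member, 19.5 kcal/mol, and the hydroxymethyl member, 20.3 kcal/mol, about the same; the methoxy member, 22.4 kcal/mol. The spread across the series comes to a range of 4.6 kcal/mol between the lowest and the highest value of the barrier in electronic energy above the separated molecules at ωB97M-V/def2-TZVP//B3LYP-D3(BJ)/def2-SVP in the gas phase in the series. Beside it stands a range of 3.5 kcal/mol between the lowest and the highest value of the barrier in electronic energy above the separated molecules at B3LYP-D3(BJ)/def2-SVP in the gas phase in the series.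

Does the reaction energy go along with the barrier? In rising order of the reaction energy in electronic energy between the separate, relaxed molecules of the two sides at ωB97M-V/def2-TZVP//B3LYP-D3(BJ)/def2-SVP in the gas phase: the methoxy member, -52.8 kcal/mol; the hydroxymethyl member, -44.2 kcal/mol, and the trifluoromethyl member, -44.2 kcal/mol, about the same; the methylthio member, -43.0 kcal/mol.

Next we turn to the bonds and charges, where the bond orders are of Wiberg's kind, in the IAO basis and the charges are IAO charges, at B3LYP-D3(BJ)/def2-SVP. The transition state is early in all four members. What do the two new bonds look like there? In rising order of the length of C2-C9 at the transition state: the methylthio member, 2.28 Å; the hydroxymethyl member, 2.32 Å, and the trifluoromethyl member, 2.32 Å, about the same; the methoxy member, 2.37 Å. For the other new bond, the optimised structures have N8-C7 at 2.16 Å at the transition state of the methylthio member and N8-C7 at 2.12 Å at the transition state of the trifluoromethyl member. The remaining two have N8-C7 at 2.15 Å at the transition state of the methoxy member and N8-C7 at 2.13 Å at the transition state of the hydroxymethyl member. How evenly do the two bonds change? N8-C7 and C2-C9 are about equally far along at the transition state of the methylthio member, and N8-C7 and C2-C9 are about equally far along at the transition state of the methoxy member. At the transition state of the hydroxymethyl member, N8-C7 and C2-C9 are about equally far along.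

Now the charges, atom by atom, and first N8. In rising order of the charge on N8 at the transition state: the hydroxymethyl member, -0.08 e, and the methoxy member, -0.08 e, about the same; the methylthio member, -0.04 e, and the trifluoromethyl member, -0.03 e, about the same. Then comes C9, the alkyne carbon that meets C2. In rising order of the charge on C9 at the transition state: the methoxy member, -0.11 e; the methylthio member, -0.07 e; the hydroxymethyl member, -0.04 e; the trifluoromethyl member, 0.01 e. Does this charge go along with the barrier? Among the four members, in every pair that differs in both, the lower barrier in electronic energy above the separated molecules at ωB97M-V/def2-TZVP//B3LYP-D3(BJ)/def2-SVP in the gas phase goes with the more positive charge on C9 at the transition state.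

The next atom is C7, which carries the varied group. In rising order of the charge on C7 at the transition state: the methylthio member, -0.24 e; the trifluoromethyl member, -0.15 e; the hydroxymethyl member, -0.08 e; the methoxy member, 0.10 e. And does the charge on C7 go along with the barrier? Among the four members, in four of the five pairs that differ in both, the lower barrier in electronic energy above the separated molecules at ωB97M-V/def2-TZVP//B3LYP-D3(BJ)/def2-SVP in the gas phase goes with the more negative charge on C7 at the transition state, in the other one with the more positive.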